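What do people mean by "the barrier" of this step, when I keep seeing several numbers for it?

Start with the bonds that change in `COC[S-:8].COC(OC)[S:3][S:7]C>>COC[S:8][S:7]C.COC(OC)[S-:3]`: S8-S7 forms and S7-S3 breaks. S7 is the atom common to both, and it holds a methyl group. S8 carries the negative charge on the left and is bonded to a methylene carbon bearing a methoxy group. S3 is bonded to a carbon bearing two methoxy groups, and on the right it carries the negative charge. The step drawn here, read from left to right, is a thiol-disulfide exchange, in which a thiolate attacks one sulfur of a disulfide and the other sulfur leaves as a thiolate. This calculation treats one thiolate anion and one disulfide in a continuum model of the solvent, with no explicit solvent molecule and with no thiol or added base.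

So there is one saddle point between two ends, and your question splits into smaller ones. How high does that saddle point stand above the starting molecules? What happens to that height when the kind of energy changes? What reference belongs to a free energy? Where does the step end?

We need a convention before any number can mean anything. For this step, unless the sentence names something else, read every energy as electronic energy at ωB97M-V/def2-TZVP on geometries from B3LYP-D3(BJ)/ma-def2-SVP (with p functions on hydrogen) in a conductor-like polarizable continuum model of water and every barrier as measured from the separated molecules; the geometries were optimised in that medium too. The saddle point then has a barrier of 8.0 kcal/mol above the separated molecules, in electronic energy at ωB97M-V/def2-TZVP//B3LYP-D3(BJ)/ma-def2-SVP (with p functions on hydrogen) in a conductor-like polarizable continuum model of water. Every other kind of energy starts from this bare electronic energy.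

The zero-point energy is the next term to bring in. With it, the same saddle point has a barrier of 8.1 kcal/mol above the separated molecules, in electronic energy with zero-point energy at ωB97M-V/def2-TZVP//B3LYP-D3(BJ)/ma-def2-SVP (with p functions on hydrogen) in a conductor-like polarizable continuum model of water. For that same pair of kinds, at B3LYP-D3(BJ)/ma-def2-SVP (with p functions on hydrogen) in a conductor-like polarizable continuum model of water, electronic energy with zero-point energy in place of electronic energy moves the barrier, counted from the separated molecules, by 0.1 kcal/mol: the two values count as about the same.

Enthalpy is the next kind on the way. Its value for this saddle point is a barrier of 8.4 kcal/mol above the separated molecules, in enthalpy at ωB97M-V/def2-TZVP//B3LYP-D3(BJ)/ma-def2-SVP (with p functions on hydrogen) in a conductor-like polarizable continuum model of water. For that pair as well, at B3LYP-D3(BJ)/ma-def2-SVP (with p functions on hydrogen) in a conductor-like polarizable continuum model of water, enthalpy in place of electronic energy moves the barrier, counted from the separated molecules, by 0.4 kcal/mol: the two values count as about the same.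

Now take free energy, with every vibration treated as harmonic. The calculation places the saddle point at a barrier of 17.8 kcal/mol above the separated molecules, in free energy (harmonic, 1 atm) at ωB97M-V/def2-TZVP//B3LYP-D3(BJ)/ma-def2-SVP (with p functions on hydrogen) in a conductor-like polarizable continuum model of water. At B3LYP-D3(BJ)/ma-def2-SVP (with p functions on hydrogen) in a conductor-like polarizable continuum model of water, free energy (harmonic, 1 atm) in place of electronic energy raises the barrier, counted from the separated molecules, by 9.8 kcal/mol.

The low modes can be handled differently. With the treatment after Grimme, the step shows a barrier of 20.3 kcal/mol above the separated molecules, in free energy (low modes after Grimme, 1 atm) at ωB97M-V/def2-TZVP//B3LYP-D3(BJ)/ma-def2-SVP (with p functions on hydrogen) in a conductor-like polarizable continuum model of water. At B3LYP-D3(BJ)/ma-def2-SVP (with p functions on hydrogen) in a conductor-like polarizable continuum model of water, free energy (low modes after Grimme, 1 atm) in place of electronic energy raises the barrier, counted from the separated molecules, by 12.3 kcal/mol.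

One choice remains. The standard state of a free energy is the reference concentration or pressure at which each dissolved species is taken to be present when that free energy is quoted.

Return to the harmonic treatment and change the standard state. The step now shows a barrier of 15.9 kcal/mol above the separated molecules, in free energy (harmonic, 1 M) at ωB97M-V/def2-TZVP//B3LYP-D3(BJ)/ma-def2-SVP (with p functions on hydrogen) in a conductor-like polarizable continuum model of water. At B3LYP-D3(BJ)/ma-def2-SVP (with p functions on hydrogen) in a conductor-like polarizable continuum model of water, free energy (harmonic, 1 M) in place of electronic energy raises the barrier, counted from the separated molecules, by 7.9 kcal/mol.

Keep that standard state and bring back the low modes after Grimme. The saddle point then has a barrier of 18.4 kcal/mol above the separated molecules, in free energy (low modes after Grimme, 1 M) at ωB97M-V/def2-TZVP//B3LYP-D3(BJ)/ma-def2-SVP (with p functions on hydrogen) in a conductor-like polarizable continuum model of water. At B3LYP-D3(BJ)/ma-def2-SVP (with p functions on hydrogen) in a conductor-like polarizable continuum model of water, free energy (low modes after Grimme, 1 M) in place of electronic energy raises the barrier, counted from the separated molecules, by 10.4 kcal/mol.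

That leaves the question of where the step ends, with the thiolate on S3 set free. The path has a -1.3 kcal/mol reaction energy between the minima at the two ends of the path, in electronic energy at B3LYP-D3(BJ)/ma-def2-SVP (with p functions on hydrogen) in a conductor-like polarizable continuum model of water. It also has a -2.7 kcal/mol reaction energy between the minima at the two ends of the path, in electronic energy at ωB97M-V/def2-TZVP//B3LYP-D3(BJ)/ma-def2-SVP (with p functions on hydrogen) in a conductor-like polarizable continuum model of water.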